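The starting structure is `O=C(C(F)(F)F)[C:6]1=[CH:2][C:1](=O)[C@@H:5]1F`, a four-membered ring that holds a carbonyl group and one double bond. C1 is the ring carbonyl carbon, and C2 carries a hydrogen and is double-bonded to C6. C6 carries the trifluoroacetyl group, while C5 carries one fluorine and one hydrogen. C1 and C5 are joined in the ring, and C1-C5 breaks on each of the two paths discussed here. C1-C2 rises to a double bond, C6-C5 rises to a double bond and C2-C6 drops to a single bond. C1 ends up as the central carbon of a ketene unit, and the trifluoroacetyl group stays on C6.

The bonds are the same on both paths, which therefore go by the names of their products. The Z-alkene path leads to `O=[C:1]=[CH:2]/[C:6](=[CH:5]/F)C(=O)C(F)(F)F`, with the fluorine on C5 cis to the trifluoroacetyl group and trans to C2. The E-alkene path leads to `O=[C:1]=[CH:2]/[C:6](=[CH:5]\F)C(=O)C(F)(F)F`, with that fluorine trans to the trifluoroacetyl group and cis to C2.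

The forecaster reasoned that the paths would differ in the way C5 rotates during the opening. It reasoned that the fluorine would swing outward on the way to the Z-alkene and inward on the way to the E-alkene. The forecaster argued that inward rotation would push the fluorine lone pairs into the filled region of the forming pi bond and into the space of the ketene arm. An outward turn should keep those lone pairs clear of that region and send the hydrogen inward. The forecaster thought that the trifluoroacetyl group on C6 would leave this preference in place. It also thought that fluorine standing beside that group in the Z-alkene would cost little. The forecaster expected that the Z-alkene path would have the lower barrier, and it guessed a size for the gap.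

Unless something else is named, an energy here is an electronic energy at ωB97M-V/def2-TZVP on geometries from B3LYP-D3(BJ)/def2-SVP in the gas phase, and a barrier is counted from the reactant at its lowest located minimum. On the ordering of the two barriers, the blind forecast that the Z-alkene path would have the lower barrier holds: the barrier in electronic energy above the reactant at its lowest located minimum at ωB97M-V/def2-TZVP//B3LYP-D3(BJ)/def2-SVP in the gas phase on the E-alkene path, 35.6 kcal/mol, is higher than that on the Z-alkene path, 26.0 kcal/mol. The blind forecast of 8.0 kcal/mol for the gap by which the Z-alkene path would lie below the other, both barriers taken in electronic energy above the reactant at its lowest located minimum at ωB97M-V/def2-TZVP//B3LYP-D3(BJ)/def2-SVP in the gas phase, came out 1.6 kcal/mol too small, which counts as a hit.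

The comparison now moves to the saddle points themselves, and to what the calculation can say about them. By bond order is meant the Wiberg bond order in the IAO basis, by charge the IAO charge, at B3LYP-D3(BJ)/def2-SVP. Along each path, the transition state is central in both paths. In the structures at these two saddle points, the two paths are about the same in the C1-C5 distance, the charge on C1 and the charge on C5, all at the transition state.

The verdict on the pair rests on the barriers from the common zero. The Z-alkene path is favoured over the E-alkene path, of the paths computed. Set side by side, the barrier in electronic energy above the reactant at its lowest located minimum at ωB97M-V/def2-TZVP//B3LYP-D3(BJ)/def2-SVP in the gas phase of the E-alkene path lies 9.6 kcal/mol above that of the Z-alkene path.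

The two products are isomers that differ in the arrangement about C6-C5, and the energy of each step is the next question. For the two openings, the reaction energy in electronic energy between the separate, relaxed molecules of the two sides at ωB97M-V/def2-TZVP//B3LYP-D3(BJ)/def2-SVP in the gas phase on the E-alkene path, -10.8 kcal/mol, is lower than that on the Z-alkene path, -5.5 kcal/mol. At this level, the Z-alkene lies further above the E-alkene than the forecaster's guess of little cost for fluorine beside the trifluoroacetyl group would suggest.

How far the gap hangs on the level can be read from a second pair of barriers. Finally, the barrier in electronic energy above the reactant at its lowest located minimum at B3LYP-D3(BJ)/def2-SVP in the gas phase on the E-alkene path, 31.5 kcal/mol, is higher than that on the Z-alkene path, 21.7 kcal/mol.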